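Start with the frontier orbitals, and with what has to be known about them: which molecule owns which. Here partner A is `CO[c:2]1[cH:1][cH:9][cH:8]o1`, which bears C1, C2, C8 and C9, and partner B is `[O:3]=[N:5]c1ccccc1`, which bears O3 and N5. The calculation places the HOMO of partner A at -5.5 eV at B3LYP-D3(BJ)/def2-SVP and the LUMO of partner A at 0.7 eV at B3LYP-D3(BJ)/def2-SVP. Partner B has the HOMO of partner B at -6.0 eV at B3LYP-D3(BJ)/def2-SVP and the LUMO of partner B at -2.8 eV at B3LYP-D3(BJ)/def2-SVP. Two gaps can be formed from these four levels; which one is the narrower? The gap from the HOMO of partner B to the LUMO of partner A at B3LYP-D3(BJ)/def2-SVP, 6.7 eV, is larger than the gap from the HOMO of partner A to the LUMO of partner B at B3LYP-D3(BJ)/def2-SVP, 2.7 eV. Those are levels of separate molecules, and the bonds still have to be read from the drawing.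

The step as drawn is `CO[c:2]1o[cH:8][cH:9][cH:1]1.c1ccc([N:5]=[O:3])cc1>>CO[C@@:2]12O[C@@H:8]([CH:9]=[CH:1]1)[O:3][N:5]2c1ccccc1`. As drawn, from left to right, this step is a hetero-Diels-Alder reaction of a diene with a heterodienophile.

Which bonds have to form? C2-N5 and C8-O3 are new in the product, two bonds in all. Which others change in the drawing? The C2-C1 and C9-C8 bonds drop to single bonds, C1-C9 rises to a double bond, and N5-O3 drops to a single bond. What sits at the reacting atoms? C2 carries the methoxy group, C8 carries a hydrogen, and both are joined to the ring oxygen. On the other side, N5 carries the phenyl group and O3 carries nothing further. Does a carbon with a methoxy group bond at the same pace as one with a hydrogen? Do the new bonds grow in a single movement, or does the path pause between them? Neither can be read from the drawing.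

The transition state has to answer these. The bond orders are of Wiberg's kind, in the IAO basis and the charges are IAO charges, at B3LYP-D3(BJ)/def2-SVP. The reacting atoms form a ring of six atoms in this exo transition state. The saddle point shows 2.34 Å for C2-N5 and 1.67 Å for C8-O3 at the transition state. The product end of the path has a C2-N5 distance of 1.54 Å at the product end of the path and a C8-O3 distance of 1.44 Å. Distances alone leave open how far each bond has come, and bond orders speak to that. C2-N5 stands at 27% of its change in bond order at the transition state, and C8-O3 stands at 68% of its change in bond order. And the sequence along the path? Along the path C8-O3 changes before C2-N5. Does the path pause? Along the path the bonds change in one stage. What of N5-O3, which has to become a single bond? The optimised structure has N5-O3 with a bond order of 1.21 at the transition state. Where between reactant and product does this point lie? This is a central transition state, and the two forming bonds have made 48% of their change in bond order on average at the transition state. Which partner gives electrons on the way there? Partner A has given up 0.50 e of charge at the transition state, and partner B has taken up 0.50 e of charge at the transition state.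

Now the energies. Unless something else is named, barriers are counted from the separated molecules and given in electronic energy, in the gas phase, at ωB97M-V/def2-TZVP//B3LYP-D3(BJ)/def2-SVP. What does it cost to bend each partner into shape, and what does their contact pay back? The 23.1 kcal/mol of electronic energy to distort partner A, the 10.2 kcal/mol of electronic energy to distort partner B and the electronic interaction energy of -21.8 kcal/mol between them add up to the barrier of 11.5 kcal/mol in electronic energy above the separated molecules at B3LYP-D3(BJ)/def2-SVP in the gas phase. How high is the barrier, then? The calculation arrives at a 17.4 kcal/mol barrier above the separated molecules, in electronic energy at ωB97M-V/def2-TZVP//B3LYP-D3(BJ)/def2-SVP in the gas phase. Where does the step end? It ends with a reaction energy of -11.6 kcal/mol between the separate, relaxed molecules of the two sides, in electronic energy at ωB97M-V/def2-TZVP//B3LYP-D3(BJ)/def2-SVP in the gas phase.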